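The two reactants are `Brc1ccco1` and `C=C(F)C(=O)OC`, and the labelled reaction is `Br[c:9]1o[cH:7][cH:6][cH:5]1.COC(=O)[C:4](F)=[CH2:1]>>COC(=O)[C@:4]1(F)[C@H:7]2O[C@:9](Br)([CH:5]=[CH:6]2)[CH2:1]1`. In the furan, C9 bears the bromine and is bonded to the ring oxygen; C7, on the other side of that oxygen, bears a hydrogen, as do C5 and C6 between them. In the alkene, C4 bears both the fluorine and the methyl ester group, while C1 is an unsubstituted methylene end.

The product shows what has to happen. C9-C1 forms, which joins the brominated carbon to the methylene end, and C7-C4 forms, which joins the hydrogen-bearing furan carbon to the fluorinated one. C9-C5 drops to a single bond, C6-C7 drops to a single bond, C1-C4 drops to a single bond, and C5-C6 rises to a double bond. The ring oxygen is left as a bridge between C9 and C7 in the bicyclic product `COC(=O)[C@@]1(F)C[C@@]2(Br)C=C[C@@H]1O2`.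

At the saddle point the reacting atoms form a ring of six atoms, with the endo shape, and the ester carbonyl group is s-cis to the reacting C1-C4 double bond. The saddle point and the minima on both sides were optimised at B3LYP-D3(BJ)/def2-SVP; every other level treated below is a single point on those structures.

What is open is a matter of numbers. How high is the barrier at the geometry's own level? What does each of the other three levels give for the same step, and how far does each stand from the first?

A convention comes before any energy: unless something else is named, an energy here is an electronic energy at B3LYP-D3(BJ)/def2-SVP in the gas phase, and a barrier is counted from the separated molecules. For the barriers, with the saddle point and the minima on both sides kept as optimised at B3LYP-D3(BJ)/def2-SVP, the barrier in electronic energy above the separated molecules in the gas phase comes to 16.2 kcal/mol at B3LYP-D3(BJ)/def2-SVP, 13.1 kcal/mol at PBE0-D3(BJ)/def2-SVP, 15.9 kcal/mol at PBE0-D3(BJ)/def2-TZVP and 22.7 kcal/mol at ωB97X-D/def2-TZVP.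

The reaction energies form a second set. The geometry's own level yields a reaction energy of -11.2 kcal/mol in electronic energy between the separate, relaxed molecules of the two sides at B3LYP-D3(BJ)/def2-SVP in the gas phase. The next level in the series has a reaction energy of -19.2 kcal/mol in electronic energy between the separate, relaxed molecules of the two sides at PBE0-D3(BJ)/def2-SVP//B3LYP-D3(BJ)/def2-SVP in the gas phase. Then comes a reaction energy of -16.4 kcal/mol in electronic energy between the separate, relaxed molecules of the two sides at PBE0-D3(BJ)/def2-TZVP//B3LYP-D3(BJ)/def2-SVP in the gas phase. The series closes with a reaction energy of -12.5 kcal/mol in electronic energy between the separate, relaxed molecules of the two sides at ωB97X-D/def2-TZVP//B3LYP-D3(BJ)/def2-SVP in the gas phase.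

The shifts of the barrier against the geometry's own level are taken in the same order. To begin, going from B3LYP-D3(BJ)/def2-SVP to PBE0-D3(BJ)/def2-SVP//B3LYP-D3(BJ)/def2-SVP, in electronic energy in the gas phase, lowers the barrier, counted from the separated molecules, by 3.1 kcal/mol. Next, going from B3LYP-D3(BJ)/def2-SVP to PBE0-D3(BJ)/def2-TZVP//B3LYP-D3(BJ)/def2-SVP, in electronic energy in the gas phase, moves the barrier, counted from the separated molecules, by 0.3 kcal/mol, which counts as about the same. Finally, going from B3LYP-D3(BJ)/def2-SVP to ωB97X-D/def2-TZVP//B3LYP-D3(BJ)/def2-SVP, in electronic energy in the gas phase, raises the barrier, counted from the separated molecules, by 6.5 kcal/mol.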